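`N/[CH:9]=[C:5](/O)C[C:6](O)=[O:1]`

The bonds that have to be made and changed, C6-C5, C9-O1, C5-C9 and C6-O1, all lie in view in `N/[CH:9]=[C:5](/O)C[C:6](O)=[O:1]>>N[C@@H:9]1[O:1][C@:6]2(O)C[C@@:5]21O`. What changes in this step is this: a carbon-carbon bond forms, a carbon-oxygen bond forms, a carbon-carbon double bond becomes a single bond and a carbon-oxygen double bond becomes a single bond; the class of this step holds steps that start from one molecule, taken from a public data set and computed anew, that share one pattern of such changes with it. Of a structure only the changing bonds, and which of them have an atom in common, decide on membership; 9 non-hydrogen atoms is the largest member's size. The reactant is a single open chain. C9 carries an amino group and one hydrogen and is double-bonded to C5. C5 carries a hydroxyl group and a methylene group, and that methylene joins C6, the carbon of a carboxylic acid group. C6 holds O1 as its carbonyl oxygen and a second hydroxyl group. In this one step, C6-C5 forms and C9-O1 forms, C5-C9 drops to a single bond and C6-O1 drops to a single bond. The product is a fused bicycle with two new rings: a three-membered ring of C5, C6 and the methylene carbon, and a four-membered ring of C5, C6, O1 and C9, with C6-C5 shared between them. O1 is now a ring oxygen between C6 and C9. C5 and C6 each bear a hydroxyl group and the methylene carbon, and C9 bears its amino group and its hydrogen. Both barriers count from the minimum at the reactant end of the path, at B3LYP-D3(BJ)/def2-SVP in the gas phase, with geometries and harmonic frequencies of that level; in this class one molecule passes through the saddle point. No vibration is ever at rest; what all of them keep at absolute zero is the zero-point energy, and its change enters the barrier. This step's barrier is 74.7 kcal/mol in electronic energy and 72.9 kcal/mol with zero-point energy: a correction of -1.8 kcal/mol. -1.6 kcal/mol is the median correction over 107 of the class's steps, and -2.5 kcal/mol to -1.0 kcal/mol holds four in five of them; the step told here lies inside that range. The rule to carry over: electronic barrier less 1.6 kcal/mol gives the barrier with zero-point energy, within 0.9 kcal/mol for at least four in five counted steps. 74.7 kcal/mol less 1.6 kcal/mol leaves 73.1 kcal/mol; computed: 72.9 kcal/mol; the gap, 0.2 kcal/mol, lies inside the margin.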